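`COC(=O)C[C:6]#[N+:3][S-:1].c1cc([CH:4]=[CH2:8])co1`

What does the group on C4 do to the barrier of this ring closure when methylthio is exchanged for 3-furyl? I begin with the structures. The fixed partner is `COC(=O)CC#[N+][S-]`: an ester, a methylene, then a carbon, a nitrogen and a sulfur in a row. The other partner is a vinyl compound, `C=Cc1ccoc1` in the 3-furyl member and `C=CSC` in the methylthio member. I write out both reactions with their labels: `COC(=O)C[C:6]#[N+:3][S-:1].c1cc([CH:4]=[CH2:8])co1>>COC(=O)C[C:6]1=[N:3][S:1][CH2:8][C@@H:4]1c1ccoc1` for the 3-furyl member and `COC(=O)C[C:6]#[N+:3][S-:1].CS[CH:4]=[CH2:8]>>COC(=O)C[C:6]1=[N:3][S:1][CH2:8][C@@H:4]1SC` for the methylthio member.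

Now I read the bonds. C6 binds C4. S1 binds C8. That makes two new bonds, C6-C4 and S1-C8. C4-C8 drops to a single bond, and C6-N3 drops from a triple to a double bond. The drawn product holds a five-membered ring.

Where does the exchanged group stand? On C4, an atom that takes on a new bond. The ester, the sulfur end and the methylene carbon C8 are identical in the two reactions.

Three questions are open for me. How high is the barrier in each member? Does C6-C4, the bond at the substituted carbon, differ at the transition state? Does S1-C8, at the unsubstituted end, differ there too?

The barriers come next, and I fix the convention for them. Energies are given in electronic energy at ωB97M-V/def2-TZVP//B3LYP-D3(BJ)/def2-SVP in the gas phase, unless something else is named, and a barrier is counted from the separated molecules. Now I put the two members next to each other. From the methylthio member to the 3-furyl member the barrier in electronic energy above the separated molecules at ωB97M-V/def2-TZVP//B3LYP-D3(BJ)/def2-SVP in the gas phase goes down by 3.1 kcal/mol, from 9.2 kcal/mol to 6.1 kcal/mol. I hold on to that and turn to the saddle points.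

Bond orders are Wiberg bond orders in the IAO basis, at B3LYP-D3(BJ)/def2-SVP. I start with C6-C4, the bond at the changed carbon. The 3-furyl structure has C6-C4 at 2.24 Å and S1-C8 at 2.65 Å at the transition state of the 3-furyl member. In the methylthio structure the calculation finds C6-C4 at 2.26 Å and S1-C8 at 2.70 Å at the transition state of the methylthio member. The two members are about the same in the C6-C4 distance, the share of its change in bond order that C6-C4 has made and the share of its change in bond order that S1-C8 has made, all at the transition state.

I move on to S1-C8, at the carbon that carries two hydrogens. S1-C8 at the transition state of the methylthio member, 2.70 Å, is longer than that bond at the transition state of the 3-furyl member, 2.65 Å.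

How evenly do the two new bonds grow within each member? Taking the 3-furyl member, S1-C8 and C6-C4 are about equally far along at the transition state of the 3-furyl member. For the methylthio member, S1-C8 and C6-C4 are about equally far along at the transition state of the methylthio member.

Where on the path does the saddle point lie? The transition state is early in both members.

Then I go on to the end of the step, the closed ring. The reaction energy in electronic energy between the separate, relaxed molecules of the two sides at ωB97M-V/def2-TZVP//B3LYP-D3(BJ)/def2-SVP in the gas phase for the 3-furyl member, -53.4 kcal/mol, is higher than that for the methylthio member, -54.7 kcal/mol.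

Finally, a second view of the two barriers. The barrier in electronic energy above the separated molecules at B3LYP-D3(BJ)/def2-SVP in the gas phase for the 3-furyl member, 1.3 kcal/mol, is lower than that for the methylthio member, 3.4 kcal/mol.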